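What could the forecaster see? The drawn structures and the bonds that change. What could it not see? Any computed energy or distance. I start from the same place.

Here is the step as drawn: `c1(N2N=C(C[C@@H]2N2Cc3c(CC2)ccc(OC)c3)c2ccccc2F)nc(-c2[c:4](cccc2)[CH:7]=[CH2:3])oc1C.C[CH:1]C>>c1[c:4]([CH:7][CH2:3][CH:1](C)C)c(ccc1)-c1nc(N2[C@@H](N3Cc4c(CC3)ccc(OC)c4)CC(=N2)c2ccccc2F)c(o1)C`. The step is an addition of a carbon radical to the methylene end of a vinyl arene.

I read the structures. C1 is the radical centre of the isopropyl radical. In the substrate the vinyl group stands on ring carbon C4. C7 is its inner carbon and C3 its methylene end. C3-C1 forms. C3-C7 becomes a single bond. The product carries its radical centre on C7.

Now the forecaster's reasoning. The forecaster reasoned that the step would be clearly exothermic, with a carbon-carbon pi bond traded for a stronger sigma bond. It reasoned that a localised secondary radical would become a delocalised benzylic one. The forecaster expected an early transition state with a long forming bond. The forecaster thought attack at the methylene end would avoid most repulsion, with a little coming from the two methyl groups on C1. The forecaster expected some polar help, since the radical could donate into the low-lying acceptor orbital of the alkene. The forecaster argued that the ortho oxazole would twist the vinyl group partly out of the ring plane, which should raise the barrier slightly. The forecaster assumed that dispersion contact between the radical and the large substrate would be partly lost at the transition state, which should lift the barrier somewhat. The forecaster concluded with one figure for the barrier and one for C3-C1.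

I turn to the calculation. Coordinates and energies rest on OrbMol v2 (a neural network potential). The measure is gas-phase electronic energy, from the complex of both partners.

How high is the climb? The calculation gives a barrier that comes to 3.3 kcal/mol. The blind forecast of 7.5 kcal/mol for the barrier was 4.2 kcal/mol too high. The start is one located arrangement of the partners, in one conformer, which need not be the lowest.

And the energy of the whole step? Here I have a reaction energy that comes to -33.4 kcal/mol between the path's two minima.

Now the geometry, one picture beside the other. The vinyl bond shows a C3-C7 distance of 1.33 Å in the path's first minimum, a C3-C7 distance of 1.35 Å at the saddle and a C3-C7 distance of 1.49 Å in the path's last minimum. The bond between the vinyl group and the ring shows C7-C4 at 1.48 Å at the reactant end of the path, a C7-C4 distance of 1.46 Å in the transition structure and a C7-C4 distance of 1.41 Å at the path's product end.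

That leaves the new bond. The optimised structures show C3-C1 measuring 1.54 Å at the path's end and a C3-C1 distance of 2.34 Å at the transition state. The forecast of 2.30 Å for C3-C1 was 0.04 Å too short. The potential approximates ωB97M-V in def2-TZVPD.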